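Two groups stand on the reactant, and both sit on the ring's carbon-carbon double bond: `CCC[C:3]1=[C:8](Cl)[CH2:7][N:9]=[N:2][CH2:4]1>>CCC[C:3]([C:8](Cl)=[CH2:7])=[CH2:4].[N:9]#[N:2]`. C3 bears a propyl group, a straight chain of three carbons, and C8 bears a chlorine atom. The ring of `CCC[C:3]1=[C:8](Cl)[CH2:7][N:9]=[N:2][CH2:4]1` has six atoms, and going round it one meets C3, C8, C7, N9, N2 and C4. C3 and C8 are joined by the double bond, and N2 and N9 by a second double bond, this one between the two nitrogens. C7 and C4 are the two methylene carbons that link these two units, each with two hydrogens and no other group. On the right stand two molecules: the open-chain diene `C=C(Cl)C(=C)CCC` and dinitrogen, `N#N`. As drawn, from left to right, this step is a retro-Diels-Alder loss of dinitrogen from a 3,6-dihydropyridazine to a diene.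

Now go through the bonds with a pencil. Two bonds break, C7-N9 and C4-N2, and the ring opens, so one molecule becomes two. Nothing new is joined here: no pair of atoms that stands apart in the reactant ends up bonded. Every other change is a change of order in a bond already there. C7-C8 rises to a double bond. C3-C4 rises to a double bond. C8-C3 drops to a single bond. N2-N9, drawn double in the ring, is drawn triple in dinitrogen.

It helps to follow the two substituted carbons through the change. In the reactant, C8 has a double bond to C3 and a single bond to C7; in the diene, it has a single bond to C3 and a double bond to C7. C3 goes through the same swap with C8 and C4. The chlorine stays on C8 and the propyl group stays on C3, so these two carbons become the inner carbons of the diene, and C7 and C4 become its methylene ends. The two nitrogens bear no group at all and leave as a free molecule. The two breaking bonds have different neighbours as drawn: C7-N9 has the chlorine-bearing C8 next door, and C4-N2 has the propyl-bearing C3 next door. At the top of the path, how far have C7-N9 and C4-N2 come?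

Counted from the minimum at the reactant end of the path, the energies are electronic, at B3LYP-D3(BJ)/def2-SVP in the gas phase; how far a bond has come is measured by the share made of its change in Wiberg bond order from end to end of the path. The barrier comes to 10.9 kcal/mol, the reaction energy to -30.8 kcal/mol. The saddle point has C7-N9 at 1.85 Å (bond order 0.57) and C4-N2 at 1.83 Å (bond order 0.58). 40%: so far, on the mean, the two breaking bonds have come at the saddle point; over 274 steps of the class, computed alike, the median is 38%, and the middle eight tenths run from 35% to 41%: this step lies at the upper edge of that span, within a point of its end. Up to a reaction energy of -31.5 kcal/mol, their median, these steps make up the more downhill half, with saddle points at a median of 38%; the other half at 39%: within a point of each other: in this class the two halves do not part; this step is of the less downhill half. Three classes, computed alike and ordered by their median reaction energies, each with that median and, behind it, the median of how far the bonds have come at its saddle points: this step's own class, 274 steps: -31.5 kcal/mol, 38%; 174 steps of the kind a 6 pi electrocyclic ring closure: -22.7 kcal/mol, 40%; 46 steps of the kind a 1,3-shift of a silyl group from nitrogen to oxygen: +9.2 kcal/mol, 51%. Eight of ten or more of the steps of this step's class keep within 3 points of its median; allow for as much on a next step of the class.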